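At the reactant end of the path, before any bond has started to change, there is one neutral molecule built around a five-membered ring: `CC(=O)C(C)(C)[c:8]1[n:9][s:4][c:2](=O)[o:6]1`. The whole step as drawn is `CC(=O)C(C)(C)[c:8]1[n:9][s:4][c:2](=O)[o:6]1>>CC(=O)C(C)(C)[C:8]#[N+:9][S-:4].O=[C:2]=[O:6]`. The step drawn here, read from left to right, is a loss of carbon dioxide from a 1,3,4-oxathiazol-2-one to a nitrile sulfide.

Take the starting molecule atom by atom. The ring runs C8, N9, S4, C2, O6 and back to C8, which makes two carbons, a nitrogen, a sulfur and an oxygen. C2 carries a carbonyl oxygen outside the ring, and it is also bonded to S4 and O6. N9, S4 and O6 carry nothing outside the ring, and no ring atom bears a hydrogen. C8 is the one ring atom with a carbon substituent. That substituent is a quaternary carbon bearing two methyl groups and an acetyl group, which places the ketone carbon of the side chain two bonds away from C8. The reacting atoms therefore have a crowd-free description: one heavily branched carbon group on C8, one exocyclic oxygen on C2, and bare heteroatoms elsewhere.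

What has to happen to get from the left side to the right side? Two bonds break: C8-O6 and S4-C2. No bond forms between atoms that were unconnected in the starting ring. With those two bonds gone, the ring is cut in two places and one molecule becomes two.

One fragment is made of C2, O6 and the carbonyl oxygen on C2. It leaves as carbon dioxide, with C2 between its two oxygens, and C2-O6 rises to a double bond. The other fragment is the chain of C8, N9 and S4, still attached to the side chain. The bond between nitrogen and sulfur stays in place. C8-N9 is drawn as a triple bond in this product, N9 has a formal positive charge and S4 a formal negative charge. The two methyl groups and the acetyl group stay on their quaternary carbon, and no bond of the side chain changes as drawn.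

A bond's progress is the share made of its change in Wiberg bond order from end to end of the path; the energies, electronic, in the gas phase, at B3LYP-D3(BJ)/def2-SVP, count from the minimum at the reactant end of the path. The barrier comes to 32.1 kcal/mol, the reaction energy to +9.2 kcal/mol. The saddle point has C8-O6 at 2.07 Å (bond order 0.25) and S4-C2 at 2.17 Å (bond order 0.54). The 210 steps of its class, computed alike, have a median of 62% for how far the two breaking bonds have come at the saddle point, and eight of ten lie between 61% and 63%; here it is 62% on the mean: this step lies at that median. These steps split at their median reaction energy, +8.4 kcal/mol: the less uphill half has its saddle points at a median of 62%, the other half at 62%: within a point of each other: in this class the two halves do not part; this step is of the more uphill half. Beside two other classes computed alike, from the most downhill on, each with its median reaction energy and the median of how far the bonds have come at its saddle points: 156 steps of the kind a 1,3-dipolar cycloaddition of a nitrile imine to an alkyne: -108.0 kcal/mol, 15%; 30 steps of the kind a gas-phase four-centre addition of a single alcohol molecule across the carbonyl group of a ketene: -10.6 kcal/mol, 49%; this step's own class, 210 steps: +8.4 kcal/mol, 62%. Of every 100 steps of this step's class 100 have the bond in C8-O6's place further along at the saddle point, 0 the one in S4-C2's place, and in 0 the two are level or no call can be made; in this step C8-O6 is the further along. Within one point of the median of this step's class: there lie eight of ten or more of its steps, and so much a next step of the class has to allow for.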